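One bond has to form and one has to break in `C/[N:2]=[CH:7]/[CH:4]=[C:8](/c1ccc(C(F)(F)F)cc1)[CH3:6]>>C[NH:2]/[CH:7]=[CH:4]\[C:8](c1ccc(C(F)(F)F)cc1)=[CH2:6]`: H6-N2 forms and H6-C6 breaks.

As drawn, from left to right, this step is a [1,5] sigmatropic shift of hydrogen from a methyl group, cis to the imine carbon and facing the lone pair of nitrogen, to the nitrogen of a 1-azadiene, giving a dienamine.

Which other bonds does the drawing change? H6 starts on the methyl carbon C6, which stands on C8 beside the benzene ring with its trifluoromethyl group, and it ends on N2, which carries the other methyl group. C6-C8 rises to a double bond, and so does C4-C7. C8-C4 drops to a single bond, and so does C7-N2. That much can be read from the structures; the energies cannot.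

Where do the energies come from? The saddle point and the minima on both sides were optimised at B3LYP-D3(BJ)/def2-SVP, and every other level named below is a single point on those geometries. How high is the barrier at the geometry's own level, and how far do the numbers differ at the others?

Unless the sentence names something else, read every energy as electronic energy at B3LYP-D3(BJ)/def2-SVP in the gas phase and every barrier as measured from the reactant at its lowest located minimum. For passage over the saddle point, the calculation arrives at a barrier of 24.4 kcal/mol above the reactant at its lowest located minimum, in electronic energy at B3LYP-D3(BJ)/def2-SVP in the gas phase. Computed for the step from end to end is a reaction energy of 2.0 kcal/mol between the reactant and the product, each at its lowest located minimum, in electronic energy at B3LYP-D3(BJ)/def2-SVP in the gas phase.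

What comes out with another basis set and the same functional? That combination is B3LYP-D3(BJ)/6-31G(d). Its single points on those geometries yield a barrier of 27.9 kcal/mol above the reactant at its lowest located minimum, in electronic energy at B3LYP-D3(BJ)/6-31G(d)//B3LYP-D3(BJ)/def2-SVP in the gas phase. For the two ends of the step there is a reaction energy of 6.0 kcal/mol between the reactant and the product, each at its lowest located minimum, in electronic energy at B3LYP-D3(BJ)/6-31G(d)//B3LYP-D3(BJ)/def2-SVP in the gas phase. How far does this barrier stand from the one at the geometry's own level? In electronic energy in the gas phase, the change from B3LYP-D3(BJ)/def2-SVP to B3LYP-D3(BJ)/6-31G(d)//B3LYP-D3(BJ)/def2-SVP raises the barrier, counted from the reactant at its lowest located minimum, by 3.5 kcal/mol.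

What belongs to another functional on that same basis set? Here the level is M06-2X/6-31G(d). The single points on those geometries bring a barrier of 29.2 kcal/mol above the reactant at its lowest located minimum, in electronic energy at M06-2X/6-31G(d)//B3LYP-D3(BJ)/def2-SVP in the gas phase. The two ends of the step come with a reaction energy of 5.4 kcal/mol between the reactant and the product, each at its lowest located minimum, in electronic energy at M06-2X/6-31G(d)//B3LYP-D3(BJ)/def2-SVP in the gas phase. And the gap to the geometry's own level? In electronic energy in the gas phase, the change from B3LYP-D3(BJ)/def2-SVP to M06-2X/6-31G(d)//B3LYP-D3(BJ)/def2-SVP raises the barrier, counted from the reactant at its lowest located minimum, by 4.8 kcal/mol.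

What does this functional give with another basis set? The level is now M06-2X/def2-TZVP. On the same geometries the calculation reaches a barrier of 27.2 kcal/mol above the reactant at its lowest located minimum, in electronic energy at M06-2X/def2-TZVP//B3LYP-D3(BJ)/def2-SVP in the gas phase. The step as a whole carries a reaction energy of 1.3 kcal/mol between the reactant and the product, each at its lowest located minimum, in electronic energy at M06-2X/def2-TZVP//B3LYP-D3(BJ)/def2-SVP in the gas phase. How large is the gap this time? In electronic energy in the gas phase, the change from B3LYP-D3(BJ)/def2-SVP to M06-2X/def2-TZVP//B3LYP-D3(BJ)/def2-SVP raises the barrier, counted from the reactant at its lowest located minimum, by 2.8 kcal/mol.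

One functional remains, a third, on the basis set of the geometry: PBE0-D3(BJ)/def2-SVP. What does it give? Its single points on the same geometries come to a barrier of 22.4 kcal/mol above the reactant at its lowest located minimum, in electronic energy at PBE0-D3(BJ)/def2-SVP//B3LYP-D3(BJ)/def2-SVP in the gas phase. The two ends of the step stand at a reaction energy of 1.3 kcal/mol between the reactant and the product, each at its lowest located minimum, in electronic energy at PBE0-D3(BJ)/def2-SVP//B3LYP-D3(BJ)/def2-SVP in the gas phase. And the gap to the geometry's own level? In electronic energy in the gas phase, the change from B3LYP-D3(BJ)/def2-SVP to PBE0-D3(BJ)/def2-SVP//B3LYP-D3(BJ)/def2-SVP lowers the barrier, counted from the reactant at its lowest located minimum, by 2.0 kcal/mol.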